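`Fc1cccc([N+:5]([BH3-:9])=[CH2:4])c1`

You have two bonds to deal with here: H9-C4 has to be made and B9-H9 has to be broken, and this is the reaction as drawn: `Fc1cccc([N+:5]([BH3-:9])=[CH2:4])c1>>Fc1cccc([N:5]([BH2:9])[CH3:4])c1`. The step drawn here, read from left to right, is a hydride shift from boron to carbon in the Lewis adduct of a borane and an imine. The step starts from the Lewis adduct of the borane and the imine, and the B-N bond stays; the saddle point and the path are computed here for that adduct alone, in the gas phase. What is the starting molecule? In `[BH3-:9][N+:5](=[CH2:4])c1cccc(F)c1`, N5 carries a formal positive charge and has three partners: a benzene ring with a fluorine meta to N5, the methylene carbon C4 through a double bond, and the boron B9. What sits on B9? It carries a formal negative charge and three hydrogens, and H9 is one of them. Now look at the product, `[BH2:9][N:5]([CH3:4])c1cccc(F)c1`. H9 passes from B9 to C4, and C4 ends up as a methyl group on N5. C4-N5 drops to a single bond. B9 has two hydrogens left, and N5 as its third neighbour. Where have the formal charges gone? As drawn, the product has none on N5 and none on B9. Nothing was optimised in a solvent model: the gas-phase geometries are kept, and the energy in such a model is computed on them as they are; all barriers rest on electronic energies from B3LYP-D3(BJ)/def2-SVP; the zero of every barrier is the reactant at its lowest located minimum. This step's barrier stands at 26.2 kcal/mol in the gas phase and at 29.4 kcal/mol in a conductor-like polarizable continuum model of acetonitrile; the shift with the change of medium is +3.2 kcal/mol. Among the steps counted for the class, 108 in all, this change of medium moves the barrier by +2.7 kcal/mol in the median; +1.9 kcal/mol to +3.3 kcal/mol covers eight of ten steps; this step belongs to those counted and lies within that span. For a further step that belongs to this class, add 2.7 kcal/mol to the value in the gas phase, and the result estimates that step's barrier in the conductor-like model of acetonitrile, the margin being 0.8 kcal/mol, the span's greatest distance from the median; that margin is on the change of medium alone. On the present step 26.2 kcal/mol plus 2.7 kcal/mol comes out at 28.9 kcal/mol, and the calculation in the conductor-like model of acetonitrile has 29.4 kcal/mol, and that leaves 0.5 kcal/mol, inside the margin; the barrier in the gas phase, left as it is, lies 3.2 kcal/mol from the value computed in the conductor-like model of acetonitrile.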